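Let us put the step on the board and look at the neighbours of the reacting atoms: `CC[S:6]CC(=O)OC.FC(F)(F)[C:2](=[O:8])[O:1][OH:9]>>CC[S@:6](CC(=O)OC)=[O:9].FC(F)(F)[C:2]([OH:8])=[O:1]`. S6 carries an ethyl group on one side and, on the other, a methylene group that bears the methyl ester group. In the peracid, C2 carries the trifluoromethyl group and the doubly bonded O8, and it is joined through O1 to O9, which carries H9. Reading across the arrow, S6-O9 forms and H9-O8 forms, while O9-H9 and O9-O1 break. On the acid side, C2-O8 drops to a single bond and O1-C2 rises to a double bond.

The step drawn here, read from left to right, is an oxidation of a sulfide or thiophene at sulfur by a peracid. The barrier is computed for the neutral sulfide and the neutral peracid in the gas phase, so it gives no rate, and this step alone does not show how a sulfide compares with its sulfoxide.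

What would we want to know from the structures alone? One would expect the trifluoromethyl group to pull density away from C2 and the peroxy unit. The forecaster reasoned that this should make O9 a better electrophile and O1 a better leaving group, and that it should make H9 more acidic. All of this should lower the barrier against a plain alkyl peracid. The ester group should make S6 somewhat less nucleophilic, and that should raise the barrier a little. The forecaster judged that the trifluoromethyl effect would be the larger of the two. For the reaction energy, the forecaster reasoned that a weak oxygen-oxygen bond would be traded for a strong, polar sulfur-oxygen bond. It expected the hydroxyl bond simply to be relocated. It expected the exchange to run downhill.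

Now we fix our terms: unless something else is named, an energy here is an electronic energy at ωB97M-V/def2-TZVP on geometries from B3LYP-D3(BJ)/def2-SVP in the gas phase and a barrier is counted from the separated molecules. We begin with the bare saddle point, and the calculation places it at a 6.8 kcal/mol barrier at ωB97M-V/def2-TZVP//B3LYP-D3(BJ)/def2-SVP in the gas phase, in electronic energy, above the separated molecules. As to the height of this climb, the blind forecast of 10.0 kcal/mol for the barrier in electronic energy above the separated molecules at ωB97M-V/def2-TZVP//B3LYP-D3(BJ)/def2-SVP in the gas phase proved 3.2 kcal/mol too high.

Let us go up the ladder of energies one rung at a time. The zero-point rung carries a 6.8 kcal/mol barrier at ωB97M-V/def2-TZVP//B3LYP-D3(BJ)/def2-SVP in the gas phase, in electronic energy with zero-point energy, above the separated molecules. The enthalpy of activation is the enthalpy difference between the saddle point and the starting molecules: electronic energy plus the zero-point and thermal vibrational terms and the pressure-volume term. On this rung we write a 6.8 kcal/mol barrier at ωB97M-V/def2-TZVP//B3LYP-D3(BJ)/def2-SVP in the gas phase, in enthalpy, above the separated molecules. Free energy is the next rung, where we find a 19.9 kcal/mol barrier at ωB97M-V/def2-TZVP//B3LYP-D3(BJ)/def2-SVP in the gas phase, in free energy (harmonic, 1 atm), above the separated molecules. The low-mode treatment brings a 20.8 kcal/mol barrier at ωB97M-V/def2-TZVP//B3LYP-D3(BJ)/def2-SVP in the gas phase, in free energy (low modes after Grimme, 1 atm), above the separated molecules. Now we change the standard state, and the harmonic treatment gives an 18.0 kcal/mol barrier at ωB97M-V/def2-TZVP//B3LYP-D3(BJ)/def2-SVP in the gas phase, in free energy (harmonic, 1 M), above the separated molecules. The low-mode treatment at that standard state stands at an 18.9 kcal/mol barrier at ωB97M-V/def2-TZVP//B3LYP-D3(BJ)/def2-SVP in the gas phase, in free energy (low modes after Grimme, 1 M), above the separated molecules.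

Next we move our zero on the board, and the same saddle point stands at a 15.5 kcal/mol barrier at ωB97M-V/def2-TZVP//B3LYP-D3(BJ)/def2-SVP in the gas phase, in electronic energy, above the complex of the two partners. With that zero, the free-energy entry is a 16.3 kcal/mol barrier at ωB97M-V/def2-TZVP//B3LYP-D3(BJ)/def2-SVP in the gas phase, in free energy (harmonic, 1 M), above the complex of the two partners.

Where does the step lead? The step delivers a reaction energy of -55.9 kcal/mol at ωB97M-V/def2-TZVP//B3LYP-D3(BJ)/def2-SVP in the gas phase, in electronic energy, between the minima at the two ends of the path. The path shows a reaction energy of -46.7 kcal/mol at B3LYP-D3(BJ)/def2-SVP in the gas phase, in electronic energy, between the minima at the two ends of the path. The two sides show a reaction energy of -46.5 kcal/mol at ωB97M-V/def2-TZVP//B3LYP-D3(BJ)/def2-SVP in the gas phase, in electronic energy, between the separate, relaxed molecules of the two sides. The blind forecast of -57.0 kcal/mol for the reaction energy in electronic energy between the separate, relaxed molecules of the two sides at ωB97M-V/def2-TZVP//B3LYP-D3(BJ)/def2-SVP in the gas phase proved 10.5 kcal/mol too low.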